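`C[Se@@:8](=[O:1])[CH2:5][CH:7](C#N)C#N`

A: Start with the structures. Se8 carries a methyl group, the doubly bonded oxygen O1 and the methylene carbon C5. C5 is joined to C7, and C7 bears two cyano groups and the hydrogen H7.

B: And what does the drawn step do with these atoms?

A: The step as drawn is `C[Se@@:8](=[O:1])[CH2:5][CH:7](C#N)C#N>>C[Se:8][OH:1].N#C[C:7](C#N)=[CH2:5]`. As drawn, from left to right, this step is a selenoxide syn elimination.

B: Read the bonds off it, then.

A: On the right, the former H7 sits on O1, so H7-O1 forms and H7-C7 breaks. Se8 has parted from C5, so C5-Se8 breaks. C7-C5 rises to a double bond, and C7 keeps both cyano groups. Se8 keeps its methyl group and O1, now joined by a single bond.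

B: Two bonds break, one forms, and one molecule becomes two. What do the energies and bond orders refer to?

A: Unless something else is named, barriers are counted from the minimum at the reactant end of the path and given in electronic energy, in the gas phase, at B3LYP-D3(BJ)/def2-SVP. By bond order is meant the Wiberg bond order in the IAO basis, by charge the IAO charge. The atoms to look at are H7, C7 and O1, and then C5 and Se8. 1% of the way along the stretch of the path in which the bonds change, the electronic energy at B3LYP-D3(BJ)/def2-SVP in the gas phase lies 1.5 kcal/mol above the minimum at the reactant end of the path; H7-O1 measures 1.75 Å (bond order 0.12), H7-C7 measures 1.14 Å (0.75), C5-Se8 measures 2.04 Å (0.82).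

B: Where on the way of H7 from C7 to O1 does the transition state lie?

A: The transition state is reached at 28% of the stretch of the path in which the bonds change. For H7 passing from C7 to O1, the calculation finds a barrier of 6.5 kcal/mol in electronic energy above the minimum at the reactant end of the path at B3LYP-D3(BJ)/def2-SVP in the gas phase. Beside it stands a barrier of 10.5 kcal/mol in electronic energy above the minimum at the reactant end of the path at ωB97M-V/def2-TZVP//B3LYP-D3(BJ)/def2-SVP in the gas phase.

B: How much of their change in bond order have H7-C7, H7-O1 and C5-Se8 made at the transition state?

A: The three forming and breaking bonds have made 35% of their change in bond order at the transition state, on average: by that measure (under 40% early, over 60% late) it is early; where it lies on the way, in per cent of the stretch, is another measure.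

B: Do H7-C7, H7-O1 and C5-Se8 change together or one after the other?

A: Along the path H7-C7 changes before C5-Se8, and along the path H7-C7 and H7-O1 change together. Along the path the bonds change in one stage.

B: By what share of the stretch has each of these bonds reached the halfway mark?

A: H7-O1 has made half of its change by 29% of the stretch of the path in which the bonds change, H7-C7 has made half of its change by 28% of that stretch, and C5-Se8 has made half of its change by 59% of that stretch.

B: Where do H7-O1 and C5-Se8 stand further along the stretch?

A: 99% of the way along the stretch of the path in which the bonds change, the electronic energy at B3LYP-D3(BJ)/def2-SVP in the gas phase lies 7.1 kcal/mol below the minimum at the reactant end of the path; H7-O1 measures 0.98 Å (bond order 0.84), H7-C7 measures 2.21 Å (0.03), C5-Se8 measures 2.76 Å (0.23). The calculation gives a reaction energy of -8.1 kcal/mol in electronic energy between the minima at the two ends of the path at B3LYP-D3(BJ)/def2-SVP in the gas phase.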